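Start with the groups that sit next to the metal in this step: `Cc1[nH]n(-c2ccccc2)c(=O)c1[C:3](CC(C)(C)C)=[O:8].[MnH:6]<-1<-2(<-[C-]#[O+])(<-[C-]#[O+])<-[NH:7](CC[P:1]2(C)C)CC[P:2]1(C)C>>Cc1[nH]n(-c2ccccc2)c(=O)c1[C@H:3](CC(C)(C)C)[O-:8].[Mn+:6]<-1<-2(<-[NH:7](CC[P:1]2(C)C)CC[P:2]1(C)C)(<-[C-]#[O+])<-[C-]#[O+]`. At the start Mn6 holds two carbon monoxide ligands and an amine pincer with two dimethylphosphino arms. Ethylene bridges tie N7 to P1 and to P2, and beside these groups Mn6 carries the hydrogen H6, while N7 carries the hydrogen H7. Now turn to the partner, a ketone. Its carbon C3 bears O8, a neopentyl group and a pyrazolone ring, and that ring has a methyl group on one carbon and a phenyl group on one nitrogen. Behind both energies and geometries stands a neural network potential, OrbMol v2. Which atoms move? As the drawing has it, C3-H6 forms while Mn6-H6 breaks. What happens here is a hydride transfer from manganese to a carbonyl carbon, which gives an ion pair. Now for what the drawing leaves open. Do the partners meet before H6 moves? The two molecules make up one complex at the start. Which spin state do you take? All three points were calculated with paired spins, as a singlet. What does the hydrogen's passage look like? C3-H6 is 1.62 Å at the saddle, and Mn6-H6 is 1.73 Å at the saddle. What angle does H6 make between its old and new partners? At the transition state the angle Mn6-H6-C3 comes to 153°. Does O8 already reach toward H7? O8···H7 measures 1.76 Å in the transition state, and N7-H7 is 1.03 Å in the transition structure. What about the ketone's own bond? At the saddle point O8-C3 reads 1.26 Å. And the pincer? At the saddle point Mn6-N7 is 2.14 Å, and at the transition state Mn6-P1 comes to 2.25 Å. Mn6-P2 reads 2.25 Å in the transition structure. Does H6 part from the metal in the product form? The drawing leaves it out, but at the end H6 is still held by Mn6 as well. And what becomes of H7? H7 stays on N7, and at the end it holds O8 in an ion pair, and its own move was not followed. No bond lengths are given for the start and the end, as too few were checked. Now for the energies. OrbMol v2 imitates ωB97M-V/def2-TZVPD, and a small network trained at this level on like steps corrected its electronic energies. The electronic energies contain no zero-point energy, and a hydrogen moves in this step. Counting starts at the starting form, in gas-phase electronic energy. On your way across, you pass a saddle point 10.2 kcal/mol above the start. One conformer and arrangement of the partners was followed, and a lower one may exist. Counted from the start, the final form is 5.5 kcal/mol higher. The remaining steps of the cycle were not calculated.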